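A: Start at the reactant end, with every bond still as drawn. The reactant is `[H]/N=[C:3](C(=O)O)\[C:4]([C-:6]=[NH2+:9])=[N:2]\[H]`. C3 carries an imine nitrogen and the carboxylic acid group, and it is bonded to C4. C4 carries its own imine nitrogen, N2, and is bonded to C6. C6 is drawn with a negative formal charge and N9 with a positive one.

B: And the product?

A: The product is `[H]/N=[C:3](/C(=O)O)[C:6](=[C:4]=[NH:2])[NH2:9]`. C3 keeps its imine nitrogen and its acid group, but its carbon neighbour is now C6. C3-C6 forms and C3-C4 breaks. In the drawing N9 ends as an amino group on C6, and the formal charges are gone.

B: So C3 moves from one end of the C6-C4 bond to the other. Which atoms are involved at the saddle point?

A: C3, C4 and C6. The reacting atoms form a ring of three atoms at the transition state.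

B: Then my questions. Do the breaking and the forming bond change one after the other or together? Where on the path does the transition state lie? How high is the barrier?

A: Two conventions are needed for that. For the energies, the level is B3LYP-D3(BJ)/def2-SVP in the gas phase and the energies are given in electronic energy, unless something else is named; a barrier is counted from the minimum at the reactant end of the path. For the bonds, by bond order is meant the Wiberg bond order in the IAO basis, by charge the IAO charge.

B: Good. Take the start of the stretch in which the bonds change. Where does C3 stand relative to C4 and C6 there?

A: In the calculation, at 1% of the stretch of the path in which the bonds change the electronic energy at B3LYP-D3(BJ)/def2-SVP in the gas phase is 8.7 kcal/mol above the minimum at the reactant end of the path, with C3-C6 at 2.35 Å (bond order 0.03), C3-C4 at 1.52 Å (0.91).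

B: Next I want to look at the top of the path. Where is it?

A: The calculation finds that the transition state lies at 40% of the stretch of the path in which the bonds change. By another measure, judged by how far the bond changes have come, the transition state is central.

B: And the two bonds at C3, where does each pass the midpoint of its change?

A: For the breaking bond, C3-C4 reaches half of its change at 41% of the stretch of the path in which the bonds change. For the forming bond, C3-C6 reaches half of its change at 44% of that stretch.

B: How does the calculation class their order?

A: It says that along the path C3-C4 and C3-C6 change together. As for the shape of the profile, the path has a single stage.

B: Now the height.

A: The computed path has a 27.0 kcal/mol barrier in electronic energy above the minimum at the reactant end of the path at B3LYP-D3(BJ)/def2-SVP in the gas phase. A single-point energy on the same geometries yields a 29.2 kcal/mol barrier in electronic energy above the minimum at the reactant end of the path at ωB97M-V/def2-TZVP//B3LYP-D3(BJ)/def2-SVP in the gas phase.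

B: That leaves the product end. What to look at there is the same pair of distances from C3, and the energy relative to where we began.

A: On the far side of the saddle point, at 100% of the stretch of the path in which the bonds change the electronic energy at B3LYP-D3(BJ)/def2-SVP in the gas phase is 15.8 kcal/mol below the minimum at the reactant end of the path, with C3-C6 at 1.50 Å (bond order 0.97), C3-C4 at 2.28 Å (0.03).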